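The bonds that have to break in `FC(F)(F)[C:6]1=[C:8](c2ccccn2)[CH2:9][N:2]=[N:5][CH2:1]1>>FC(F)(F)[C:6]([C:8](c1ccccn1)=[CH2:9])=[CH2:1].[N:2]#[N:5]` are C9-N2 and C1-N5, and no new bond between separate atoms has to form. I read the ring. C6, C8, C9, N2, N5 and C1 make six ring atoms. C6 carries the trifluoromethyl group and C8 carries the pyridine ring. The ring holds a carbon-carbon double bond between C6 and C8 and a nitrogen-nitrogen double bond between N2 and N5. On the right, C9-C8 rises to a double bond, C6-C1 rises to a double bond, N2-N5 rises to a triple bond, and C8-C6 drops to a single bond. N2 and N5 leave as a molecule of their own, `N#N`. As drawn, from left to right, this step is a retro-Diels-Alder loss of dinitrogen from a 3,6-dihydropyridazine to a diene.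

I write down what is open. How high is the saddle point between these two sides? How far does that number differ from level to level? How far apart do the two sides lie in energy?

I fix the structures now. The saddle point and the minima on both sides were optimised at B3LYP-D3(BJ)/def2-SVP in gas phase. Every other level here is a single point on those structures. I need a zero for the energies. Throughout, energies are given in electronic energy at B3LYP-D3(BJ)/def2-SVP in the gas phase, unless something else is named, and a barrier is counted from the reactant at its lowest located minimum.

I begin where the structures came from. The calculation gives a 13.0 kcal/mol barrier in electronic energy above the reactant at its lowest located minimum at B3LYP-D3(BJ)/def2-SVP in the gas phase. Now I go through the single points, one functional after another. The first brings a 13.2 kcal/mol barrier in electronic energy above the reactant at its lowest located minimum at B3LYP/def2-SVP//B3LYP-D3(BJ)/def2-SVP in the gas phase. Next stands a 14.9 kcal/mol barrier in electronic energy above the reactant at its lowest located minimum at M06-2X/6-31G(d)//B3LYP-D3(BJ)/def2-SVP in the gas phase. I close the row with a 14.8 kcal/mol barrier in electronic energy above the reactant at its lowest located minimum at ωB97M-V/def2-TZVP//B3LYP-D3(BJ)/def2-SVP in the gas phase.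

Now the two ends of the step. I set the diene `C=C(C(=C)C(F)(F)F)c1ccccn1` and dinitrogen against the ring `FC(F)(F)C1=C(c2ccccn2)CN=NC1`. I begin again with the level of the structures, which has a -28.5 kcal/mol reaction energy in electronic energy between the separate, relaxed molecules of the two sides at B3LYP-D3(BJ)/def2-SVP in the gas phase. The first single point brings a -32.4 kcal/mol reaction energy in electronic energy between the separate, relaxed molecules of the two sides at B3LYP/def2-SVP//B3LYP-D3(BJ)/def2-SVP in the gas phase. Next comes a -29.0 kcal/mol reaction energy in electronic energy between the separate, relaxed molecules of the two sides at M06-2X/6-31G(d)//B3LYP-D3(BJ)/def2-SVP in the gas phase. The last one has a -35.0 kcal/mol reaction energy in electronic energy between the separate, relaxed molecules of the two sides at ωB97M-V/def2-TZVP//B3LYP-D3(BJ)/def2-SVP in the gas phase.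

One question remains. How far does each single point sit from the barrier I began with? Set against B3LYP-D3(BJ)/def2-SVP, B3LYP/def2-SVP//B3LYP-D3(BJ)/def2-SVP moves the barrier, counted from the reactant at its lowest located minimum, by 0.2 kcal/mol, which counts as about the same, both in electronic energy in the gas phase. For the second single point, set against B3LYP-D3(BJ)/def2-SVP, M06-2X/6-31G(d)//B3LYP-D3(BJ)/def2-SVP raises the barrier, counted from the reactant at its lowest located minimum, by 1.9 kcal/mol, both in electronic energy in the gas phase. For the third, set against B3LYP-D3(BJ)/def2-SVP, ωB97M-V/def2-TZVP//B3LYP-D3(BJ)/def2-SVP raises the barrier, counted from the reactant at its lowest located minimum, by 1.8 kcal/mol, both in electronic energy in the gas phase.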